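Which groups sit on and next to the reacting atoms? The structures of the step show them: `Fc1cccc([N:8]=[N+:3]=[N-:2])c1.C/[CH:1]=[CH:5]/C=O>>C[C@H:1]1[N:8](c2cccc(F)c2)[N:3]=[N:2][C@@H:5]1C=O`.

As drawn, from left to right, this step is a 1,3-dipolar cycloaddition of an azide to an alkene.

What is the molecule that brings the nitrogens? It is an aryl azide, a chain of three nitrogen atoms, N8, N3 and N2, with N8 bonded to a benzene ring. That ring carries a fluorine atom meta to N8. N3 bears a formal positive charge, and N2, at the open end of the chain, bears a formal negative charge.

What is its partner? It is an aldehyde, drawn with a trans double bond between C1 and C5. C1 carries a methyl group and one hydrogen. C5 carries an aldehyde group and one hydrogen.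

What stands on the product side? There is one neutral molecule, a triazoline, with a ring of five atoms: C1, N8, N3, N2 and C5. N3 and N2 share the one double bond of this ring. C1 and C5 are stereocentres in the product, each bonded to four different groups.

Which bonds are new? Two bonds form. N8-C1 joins the nitrogen that bears the aryl ring to the carbon that bears the methyl group. N2-C5 joins the open end of the azide chain to the carbon that bears the aldehyde group.

Which bonds are gone? None breaks outright. C1-C5 drops to a single bond, and N8-N3 drops to a single bond.

Electronic energies in the gas phase are used throughout; a reaction energy is the difference between the separate, relaxed molecules of the two sides; both levels are run on one set of geometries, from B3LYP-D3(BJ)/def2-SVP.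

This step's reaction energy reads -23.5 kcal/mol at B3LYP-D3(BJ)/def2-SVP and -26.8 kcal/mol at ωB97M-V/def2-TZVP; the shift is -3.3 kcal/mol.

Over 636 counted steps of this class, the same change of level shifts the reaction energy by -2.8 kcal/mol in the median, by -3.9 kcal/mol to -1.6 kcal/mol in eight of ten; this step, one of those counted, lies inside that span.

On a further step of the class, the class's rule gives its reaction energy at ωB97M-V/def2-TZVP as the one at B3LYP-D3(BJ)/def2-SVP less 2.8 kcal/mol, with a margin of 1.2 kcal/mol, that span's farthest reach from its median; such a margin covers the move from one level to the other and says nothing of the error left at the second.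

Worked on this step, -23.5 kcal/mol less 2.8 kcal/mol makes -26.3 kcal/mol, where ωB97M-V/def2-TZVP gives -26.8 kcal/mol; the difference, 0.5 kcal/mol, is inside the margin.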